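`[CH2:8]=[CH2:1].N[CH2:9][NH2:4]`

On seeing the two structures the forecaster pictured a single concerted double hydrogen transfer. It expected the molecule with two amino groups to hand one hydrogen from C9 and one from N4 to the two ends of the carbon-carbon double bond of the other molecule. It expected ethane to result, and it expected the first molecule to be left with a double bond between C9 and N4. The forecaster expected the six atoms C9, H9, C1, C8, H4 and N4 to close a ring at the transition state, with both hydrogens in flight at once.

Two influences were expected to act on the barrier. The second amino group on C9 should stay a spectator, yet it should weaken the C9-H9 bond by donating electron density. The forecaster reasoned that this group would also stabilise the product, and it expected the new double bond to be conjugated with the group's lone pair. The forecaster concluded that the step would be moderately exothermic, and it expected a barrier lower than that of a plain amine. Against this, the forecaster argued that breaking a strong carbon-hydrogen bond and a nitrogen-hydrogen bond in one act would work against that lowering, and it judged that ethylene would offer no polarization to help. From these two influences it inferred a value for the barrier.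

The forecaster thought of the nitrogen-hydrogen bond as the shorter and more polar of the two, and it expected H4 to be somewhat further along in its transfer than H9, which would be pulled from a saturated carbon. It guessed a stretched length for each of the two bonds on that basis of comparison. The forecaster reasoned that a moderately exothermic step with both partners reorganising at once would have its transition state near the middle of the path.

The drawn structures fix the bookkeeping. Two bonds form, H9-C1 and H4-C8, and two break, C9-H9 and N4-H4; C1-C8 drops to a single bond and C9-N4 rises to a double bond. The second amino group on C9 appears in none of these changes. Partner A is `N[CH2:9][NH2:4]`, which bears H4, N4, H9 and C9, and partner B is `[CH2:8]=[CH2:1]`, which bears C1 and C8.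

Geometry comes first in the calculation. The saddle point carries a single imaginary frequency of 1516i cm-1, and the path has a single stage. On partner A, the carbon end of the transfer runs from C9-H9 at 1.11 Å at the reactant end of the path to C9-H9 at 1.41 Å at the transition state. The forecast of 1.38 Å for C9-H9 was 0.03 Å too short, which counts as a hit. The nitrogen end of the same partner spans N4-H4 at 1.02 Å at the reactant end of the path and N4-H4 at 1.19 Å at the transition state. The forecast of 1.27 Å for N4-H4 was 0.08 Å too long, which counts as a hit. On the side of partner B, H9-C1 at the transition state, 1.32 Å, is shorter than H4-C8, 1.50 Å. The new bonds then end with H9-C1 at 1.10 Å at the product end of the path and H4-C8 at 1.10 Å. In the motion of the imaginary mode, C9-H9 makes up 30% of the stretching of the four forming and breaking bonds in the imaginary mode, and N4-H4 makes up 19% of the stretching of the four forming and breaking bonds in the imaginary mode.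

Bond orders give a second view of the same ring. By bond order is meant the Wiberg bond order in the IAO basis, by charge the IAO charge, at B3LYP-D3(BJ)/def2-SVP. The two breaking bonds show a C9-H9 bond order of 0.42 at the transition state and an N4-H4 bond order of 0.59. The two forming bonds show an H9-C1 bond order of 0.52 and an H4-C8 bond order of 0.34. The remaining two bonds stand at a C9-N4 bond order of 1.32 and a C1-C8 bond order of 1.36. C9-H9 stands at 55% of its change in bond order, and N4-H4 stands at 37% of its change in bond order. H9-C1 stands at 54% of its change in bond order, and H4-C8 stands at 36% of its change in bond order. The forecast that H4 would be further along in its transfer than H9 does not hold: H9 is ahead. Across the ring, on average the four forming and breaking bonds stand at 45% of their change in bond order, with a synchronicity of 0.87 at the transition state. The blind forecast that the transition state would be central holds: the saddle point is central.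

Charge moves between the two molecules on the way to this point. Partner A has given up 0.17 e of charge at the transition state, and partner B has taken up 0.17 e of charge at the transition state. The flow can be followed at the receiving carbons. One of them goes from a charge of -0.29 e on C8 at the reactant end of the path to a charge of -0.40 e on C8 at the transition state. The other goes from a charge of -0.28 e on C1 at the reactant end of the path to a charge of -0.31 e on C1 at the transition state.

The cost of reaching this geometry comes next. What follows is electronic energy at ωB97M-V/def2-TZVP on geometries from B3LYP-D3(BJ)/def2-SVP in the gas phase wherever nothing else is named, with each barrier counted from the complex of the two partners. The split into distortion and interaction gives the first energy of the step: the 46.4 kcal/mol of electronic energy to distort partner A, the 15.1 kcal/mol of electronic energy to distort partner B and the electronic interaction energy of -28.4 kcal/mol between them add up to the barrier of 33.1 kcal/mol in electronic energy above the separated molecules at B3LYP-D3(BJ)/def2-SVP in the gas phase. Across the whole step the calculation has a reaction energy of -18.4 kcal/mol in electronic energy between the minima at the two ends of the path at ωB97M-V/def2-TZVP//B3LYP-D3(BJ)/def2-SVP in the gas phase. The climb itself comes out as a 45.5 kcal/mol barrier in electronic energy above the complex of the two partners at ωB97M-V/def2-TZVP//B3LYP-D3(BJ)/def2-SVP in the gas phase. The blind forecast of 38.0 kcal/mol for the barrier in electronic energy above the complex of the two partners at ωB97M-V/def2-TZVP//B3LYP-D3(BJ)/def2-SVP in the gas phase was 7.5 kcal/mol too low.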